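Which bonds have to be made and broken in `C[C:6]([CH3:1])=[C:10](C)[CH-:7][N+:5]#[C:3]c1ccncc1>>C[C:6](=[CH2:1])/[C:10](C)=[CH:7]\[N:5]=[CH:3]\c1ccncc1`? H1-C3 forms and H1-C1 breaks. As drawn, from left to right, this step is a [1,6] shift of hydrogen from a methyl group, cis to the dipole on the far carbon of the vinyl group, to the nitrile carbon of a C-vinyl nitrile ylide, giving a 2-azatriene. What is the reactant, then? Start at C3, which carries a pyridine ring through the ring carbon opposite the ring nitrogen, and which is tied by a triple bond to N5. N5 bears the formal positive charge. Its other neighbour is C7, a carbon with one hydrogen and the formal negative charge. C7 is bonded to C10, which has a methyl group, and C10 is tied by a double bond to C6, which has two methyl groups. C1 is the carbon of one of these, and H1 is one of its hydrogens. And the product? You find no formal charges in it. C3 now has the former H1 and the pyridine ring as neighbours, and its link to N5 is drawn double. C1-C6 rises to a double bond, which makes C1 a methylene end. C6-C10 drops to a single bond, and C10-C7 rises to a double bond. All barriers rest on electronic energies from B3LYP-D3(BJ)/def2-SVP; no structure was relaxed in a solvent model: each such model acts on the gas-phase geometries as they are; the zero of every barrier is the reactant at its lowest located minimum. This step's barrier is 11.7 kcal/mol in the gas phase and 13.2 kcal/mol in a conductor-like polarizable continuum model of acetonitrile, a shift of +1.5 kcal/mol with the change of medium. Looking at all 166 counted steps of this class, the barrier shifts by a median of +1.2 kcal/mol, in eight of ten steps by +0.8 kcal/mol to +1.5 kcal/mol; this step is one of the counted; it lies at the upper edge of that span. Where a further step of this class comes in, the barrier in the gas phase plus 1.2 kcal/mol serves as the estimate of the one in the conductor-like model of acetonitrile, the margin being 0.4 kcal/mol (so far does the span reach from its median); the margin is as wide as the shift scatters in the class and says nothing of a model's accuracy. Taking this step as the case, 11.7 kcal/mol plus 1.2 kcal/mol is 12.9 kcal/mol; in the conductor-like model of acetonitrile the calculation finds 13.2 kcal/mol, so that 0.3 kcal/mol lies between the two, inside the margin; had nothing been added, 1.5 kcal/mol would lie between the two.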